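`O=C1CC[N+:7](=[CH2:5])[N-:2]1.OC[C:4]#[CH:9]>>O=C1CC[N:7]2[CH2:5][CH:9]=[C:4](CO)[N:2]12`

`O=C1CC[N+:7](=[CH2:5])[N-:2]1.COC[C:4]#[CH:9]>>COC[C:4]1=[CH:9][CH2:5][N:7]2CCC(=O)[N:2]21`

Read from left to right, both reactions drawn here are of one class: each is a 1,3-dipolar cycloaddition of an azomethine imine to an alkyne.

The azomethine imine is the same molecule in the hydroxymethyl member and in the methoxymethyl member: a five-membered ring of N2, N7, a carbonyl carbon and two methylene carbons, with a formal negative charge on N2, which is bonded to the carbonyl carbon, and a formal positive charge on N7, which carries the exocyclic methylene carbon C5 through a double bond. The partner in each member is a terminal alkyne, with C9 as the end carbon bearing hydrogen and C4 as the inner carbon. In both reactions two bonds form, C5-C9 and N2-C4. None of the drawn bonds breaks; C5-N7 drops to a single bond, and C9-C4 drops from a triple to a double bond. The one change between the members is the group on C4, an atom that gains a bond: a hydroxymethyl group in the hydroxymethyl member, a methoxymethyl group in the methoxymethyl member. Within that group a methylene carbon is bonded to C4, and the oxygen beyond it carries hydrogen or a methyl group. Each product has two five-membered rings that share N2 and N7; the new ring holds N7, C5, C9, C4 and N2, with its double bond between C9 and C4.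

No lower barrier is named where the two lie within 1.0 kcal/mol; the energies at both levels rest on the geometries optimised at B3LYP-D3(BJ)/def2-SVP; either member's barrier starts from the separated molecules; all barriers here are electronic energies in the gas phase. At M06-2X/def2-TZVP one finds a barrier of 4.6 kcal/mol for the hydroxymethyl member and of 8.5 kcal/mol for the methoxymethyl member, a gap of 3.9 kcal/mol with the hydroxymethyl member as the lower. At ωB97M-V/def2-TZVP the calculation gives 3.7 kcal/mol for the hydroxymethyl member and 7.5 kcal/mol for the methoxymethyl member; the gap is 3.8 kcal/mol, and the lower barrier is the hydroxymethyl member's. Between M06-2X/def2-TZVP and ωB97M-V/def2-TZVP the two barriers move by -0.9 kcal/mol (the hydroxymethyl member) and -1.0 kcal/mol (the methoxymethyl member); the gap between the two, counted as the methoxymethyl member's barrier less the hydroxymethyl member's, changes from +3.9 kcal/mol to +3.8 kcal/mol, by 0.1 kcal/mol. Among 259 counted pairs that 252 reactions of the class form, the sizes of the moves have these medians: 1.0 kcal/mol for a barrier, 0.2 kcal/mol for a gap; for eight of ten gaps the move is 0.4 kcal/mol or less; of the 197 pairs whose gap is called at M06-2X/def2-TZVP, the order at ωB97M-V/def2-TZVP is the same in 196, the reverse in none and too close to call in 1; this pair is one of those counted. As for a further pair of this class, take the gap at M06-2X/def2-TZVP as the estimate of the gap at ωB97M-V/def2-TZVP, usually to within 0.4 kcal/mol; against a gap's 0.2 kcal/mol, a barrier's own median move is 1.0 kcal/mol: twice as much or more; these numbers are on the change of level alone, not on how true either level is. This pair's gap moves by 0.1 kcal/mol, within the allowance of 0.4 kcal/mol; the order of the two holds, with the hydroxymethyl member the lower at M06-2X/def2-TZVP as at ωB97M-V/def2-TZVP.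

How often such an estimate holds was counted on some computed cases of the class; for further cases it may hold less often.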